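Bonds to make in `COc1ccc([C:6]#[N+:1][CH2-:7])cc1.CO[CH:9]=[CH2:3]>>COc1ccc([C:6]2=[N:1][CH2:7][CH2:3][C@@H:9]2OC)cc1`: C6-C9 and C7-C3, two new carbon-carbon bonds. Nothing breaks outright, and C9-C3 drops to a single bond.

The step drawn here, read from left to right, is a 1,3-dipolar cycloaddition of a nitrile ylide to an alkene.

Start with the ylide. C6 carries a para-methoxyphenyl group and is drawn triple-bonded to N1, which has the formal plus charge. The other neighbour of N1 is C7, a methylene end with two hydrogens and the formal minus charge. The three-atom chain to keep in mind is C6, N1, C7, with C6 and C7 as its ends.

The alkene is methyl vinyl ether. C9 is its substituted carbon, with one hydrogen and the methoxy group attached through oxygen. C3 is the terminal carbon, with two hydrogens. The pairing as drawn pays attention to the substituents: the aryl-bearing C6 joins the methoxy-bearing C9, and C7 joins the terminal C3.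

New in the product is a five-membered cyclic imine closed through C6, N1, C7, C3 and C9, with no formal charges left. C6 now has the aryl group, a double bond to N1 and its new link to C9. C9 is a stereocentre, drawn with one defined configuration, and C7 and C3 are adjacent methylene groups.

Counted from the separated molecules: electronic energies, gas phase, geometries from B3LYP-D3(BJ)/def2-SVP throughout.

At M06-2X/def2-TZVP this step's barrier is 10.1 kcal/mol, at ωB97M-V/def2-TZVP 9.8 kcal/mol: a move by -0.3 kcal/mol.

Of its class 105 steps are computed alike: for them that move has a median of -0.2 kcal/mol, and eight of ten lie between -0.5 kcal/mol and +0.1 kcal/mol: this step lies inside that span.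

In the median the class hardly moves, by -0.2 kcal/mol: what matters is the allowance; for a next step of this class computed alike, add the class's median to its barrier at M06-2X/def2-TZVP and allow 0.3 kcal/mol either way for the barrier at ωB97M-V/def2-TZVP: of the steps counted, eight of ten or more bear that out.

Taken as it is, this step's barrier at M06-2X/def2-TZVP misses the one at ωB97M-V/def2-TZVP by 0.3 kcal/mol; the class's median added gives a sum of 9.9 kcal/mol, 0.1 kcal/mol away: within the allowance.

This step belongs to the 105 steps counted.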